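I start with what is drawn. One molecule is `CC(=O)[C:2]#[N+:1][O-:9]`. C2 carries an acetyl group and is triply bonded to N1. N1 bears the formal positive charge, O9 the formal negative one. The other molecule is `C/[CH:8]=[CH:5]/[N+](=O)[O-]`. C8 carries a methyl group, C5 carries the nitro group, and the two are joined by a double bond.

Now the product, `CC(=O)[C:2]1=[N:1][O:9][C@H:8](C)[C@H:5]1[N+](=O)[O-]`. I read off what has to happen. C2-C5 forms. O9-C8 forms. These are the two new bonds. C2-N1 is drawn triple on the left and double on the right. C5-C8 drops to a single bond. The acetyl group and the nitro group end up on neighbouring carbons, and the methyl group sits on the carbon next to oxygen.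

At the saddle point the reacting atoms C2, N1, O9, C8 and C5 form a ring of five atoms. I fix that picture and move on.

What do I want to know? How high is the barrier of this step? And how does that number differ when other levels are applied to the same set of optimised structures?

I need a convention for this: energies are given in electronic energy at B3LYP-D3(BJ)/def2-SVP in the gas phase, unless something else is named, and a barrier is counted from the separated molecules.

The geometry's own level comes up at once. For the climb to the saddle point the calculation finds a barrier of 6.2 kcal/mol in electronic energy above the separated molecules at B3LYP-D3(BJ)/def2-SVP in the gas phase. For the whole step it gives a reaction energy of -45.2 kcal/mol in electronic energy between the separate, relaxed molecules of the two sides at B3LYP-D3(BJ)/def2-SVP in the gas phase.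

Next level, single points only. I get a barrier of 11.8 kcal/mol in electronic energy above the separated molecules at M06-2X/6-311+G(d,p)//B3LYP-D3(BJ)/def2-SVP in the gas phase. As for the shift, set against B3LYP-D3(BJ)/def2-SVP, M06-2X/6-311+G(d,p)//B3LYP-D3(BJ)/def2-SVP raises the barrier, counted from the separated molecules, by 5.6 kcal/mol, both in electronic energy in the gas phase. The step as a whole comes with a reaction energy of -51.0 kcal/mol in electronic energy between the separate, relaxed molecules of the two sides at M06-2X/6-311+G(d,p)//B3LYP-D3(BJ)/def2-SVP in the gas phase.

One level is left, again as single points. The computed result is a barrier of 9.9 kcal/mol in electronic energy above the separated molecules at PBE0-D3(BJ)/def2-TZVP//B3LYP-D3(BJ)/def2-SVP in the gas phase. The step itself has a reaction energy of -48.0 kcal/mol in electronic energy between the separate, relaxed molecules of the two sides at PBE0-D3(BJ)/def2-TZVP//B3LYP-D3(BJ)/def2-SVP in the gas phase. As for the shift here, set against B3LYP-D3(BJ)/def2-SVP, PBE0-D3(BJ)/def2-TZVP//B3LYP-D3(BJ)/def2-SVP raises the barrier, counted from the separated molecules, by 3.8 kcal/mol, both in electronic energy in the gas phase.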